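`C[C:3]1=[CH:5][CH:4](N)[N:6]=[N:1]1`

One bond breaks here, and I name it at the start: C4-N6. No new bond is made. The remaining changes are shifts among bonds that already exist.

I write the reactant down: `C[C:3]1=[CH:5][CH:4](N)[N:6]=[N:1]1`. It is a ring of five atoms. Going round, I find C3, C5, C4, N6, N1, and then C3 again. C3 carries a methyl group. C4 carries an amino group and a hydrogen. The drawn double bonds are C3-C5 and N6-N1.

Now the product: `C[C:3](=[N+:1]=[N-:6])/[CH:5]=[CH:4]/N`. The ring is gone. What I see is an open chain. C3 still holds its methyl group. N1 is now attached to C3 by a double bond and bears a formal positive charge. N6 sits at the end of the chain and bears a formal negative charge. It has no link to C4 any more.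

I go through the bonds one by one. C4-N6 breaks. C3-C5 drops to a single bond. C4-C5 rises to a double bond. C3-N1 rises to a double bond. N6-N1 is drawn double on both sides, and I leave it at that. The reacting atoms form a ring of five atoms at the transition state, the same five atoms that I just walked round.

My questions are these. How high is the climb? Where on the path does the transition state lie? How long is C4-N6 at the two ends of the stretch in which the bonds change? Does the path have a stop on the way?

I settle my conventions, then I walk. For the bonds, bond orders are Wiberg bond orders in the IAO basis. For the energies, energies are given in electronic energy at B3LYP-D3(BJ)/def2-SVP in the gas phase, unless something else is named, and a barrier is counted from the minimum at the reactant end of the path.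

I take the shape of the path as my opening step. In the calculation, the path has a single stage. That gives me a single saddle point to find.

Now I stand at the reactant end and look at the bond between the amino-bearing carbon and its ring nitrogen. 1% into the stretch of the path in which the bonds change, the electronic energy at B3LYP-D3(BJ)/def2-SVP in the gas phase stands at 4.7 kcal/mol above the minimum at the reactant end of the path; C4-N6 is 1.57 Å long (bond order 0.90).

Next I want to know where this bond is midway through its change. The computed bond orders say that C4-N6 is half changed at 51% of the stretch of the path in which the bonds change.

Where is the top? On this path, the transition state comes at 65% of that stretch. I add the verdict on its position: judged by how far the bond changes have come, the transition state is late.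

At the top I look at the same pair of atoms again. 65% into the stretch of the path in which the bonds change, the electronic energy at B3LYP-D3(BJ)/def2-SVP in the gas phase stands at 25.9 kcal/mol above the minimum at the reactant end of the path; C4-N6 is 2.29 Å long (bond order 0.36).

Now the height, counted properly. The path's own level yields a barrier in electronic energy above the minimum at the reactant end of the path at B3LYP-D3(BJ)/def2-SVP in the gas phase that comes to 25.9 kcal/mol. On the same geometries, the second level returns a barrier in electronic energy above the minimum at the reactant end of the path at ωB97M-V/def2-TZVP//B3LYP-D3(BJ)/def2-SVP in the gas phase that comes to 36.3 kcal/mol.

I go on past the top to the product end of the stretch. What is left between C4 and the terminal nitrogen there? 99% into the stretch of the path in which the bonds change, the electronic energy at B3LYP-D3(BJ)/def2-SVP in the gas phase stands at 18.7 kcal/mol above the minimum at the reactant end of the path; C4-N6 is 2.68 Å long (bond order 0.11).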